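Which bonds have to be made and broken in `CCO[C:2]1=[C:6](C(=O)OC)[C@@H:1]2O[C@H:7]1[CH:8]=[CH:5]2>>CCO[c:2]1[c:6](C(=O)OC)[cH:1]o[cH:7]1.[CH:5]#[CH:8]`? C1-C5 and C7-C8 break. The step drawn here, read from left to right, is a retro-Diels-Alder loss of an alkyne from a 7-oxanorbornadiene to a furan.

What is the reactant, then? You have a six-membered carbon ring, running C1, C6, C2, C7, C8, C5, with one oxygen bridging C1 and C7. That ring carries two double bonds, C6-C2 and C8-C5. Now look at what sits at each end of the two breaking bonds. C1 holds the bridging oxygen, C6 and one hydrogen besides C5, and C7 holds the same oxygen, C2 and one hydrogen besides C8. C5 and C8 carry one hydrogen each. On the double bond between C6 and C2, you find a methyl ester group on C6 and an ethoxy group on C2.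

And the product side? C5 and C8 make up ethyne, `[CH:5]#[CH:8]`, where C8-C5 is drawn as a triple bond. The other molecule is the furan `CCO[c:2]1[cH:7]o[cH:1][c:6]1C(=O)OC`, a five-membered ring of the oxygen with C1, C6, C2 and C7. Is any pair of atoms newly joined? None is; the new features in this ring are its double bonds. C6-C2 drops to a single bond. C1-C6 rises to a double bond, and C2-C7 rises to a double bond as well.

The two levels differ in how the energy is computed, not in the structures: the geometries are those of B3LYP-D3(BJ)/def2-SVP; all energies are electronic energies in the gas phase; by reaction energy is meant the difference between the separate, relaxed molecules of the two sides. The reaction energy of this step is 24.5 kcal/mol at B3LYP-D3(BJ)/def2-SVP, 19.0 kcal/mol at B3LYP-D3(BJ)/def2-TZVP; that is a shift of -5.5 kcal/mol. For this class (242 counted steps), the median shift is -4.5 kcal/mol and eight of ten fall between -6.1 kcal/mol and -3.8 kcal/mol; among those counted, this step lies inside that span. As to a further step of the class, its reaction energy at B3LYP-D3(BJ)/def2-SVP less 4.5 kcal/mol stands for the one at B3LYP-D3(BJ)/def2-TZVP, usually to within 1.6 kcal/mol, as far as that span reaches from the median; that margin is on the change of level alone. On this step: 24.5 kcal/mol less 4.5 kcal/mol gives 20.0 kcal/mol, where B3LYP-D3(BJ)/def2-TZVP gives 19.0 kcal/mol, a gap of 1.0 kcal/mol, inside the margin.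

How often such an estimate holds was counted on some computed cases of the class; for further cases it may hold less often.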